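Which bonds change in the step `CC(=O)[N-:2]/[N+:4](C)=[N:6]/C(F)F.Br[C:7]#[CH:8]>>CC(=O)[N:2]1[N:4](C)[N:6](C(F)F)[C:7](Br)=[CH:8]1`, what correction does its barrier carry, and what margin does that leave for a further reaction of the same class?

The bonds change in the ring of five reacting atoms at the saddle point: N2, N4, N6, C7 and C8. The step drawn here, read from left to right, is a 1,3-dipolar cycloaddition of an azimine to an alkyne.

The first molecule, `CC(=O)[N-:2]/[N+:4](C)=[N:6]/C(F)F`, holds a chain of three nitrogen atoms. N2, at one end of the chain, carries a formal negative charge and bears the acetyl group through its carbonyl carbon. N4, in the middle, carries a formal positive charge and bears a methyl group. N6, at the other end, is joined to N4 by a double bond and bears a difluoromethyl group. The second molecule, `Br[C:7]#[CH:8]`, is bromoacetylene: C7 and C8 are joined by a triple bond, C7 bears the bromine atom and C8 bears the hydrogen atom.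

The labels pair the ends of the two molecules: N6 with C7, and N2 with C8. Two bonds form, N6-C7 and N2-C8. N6-N4 drops to a single bond. C7-C8 drops to a double bond. N2-N4 is drawn as a single bond on both sides of the arrow. The formal charges on N2 and N4 stand in the drawing of the first molecule and are absent from the drawing of the product.

The product, `CC(=O)[N:2]1[CH:8]=[C:7](Br)[N:6](C(F)F)[N:4]1C`, is a neutral five-membered ring of three nitrogen atoms and two carbon atoms, and its one ring double bond lies between C7 and C8. Each of the five ring atoms keeps the group it bore.

In this class two molecules meet at the saddle point; level, geometries and harmonic frequencies: B3LYP-D3(BJ)/def2-SVP; ideal gases, 298.15 K, 1 atm each; barriers count from the separated molecules. From electronic to Gibbs free energy a barrier adds three changes: zero-point energy, thermal enthalpy, and entropy times minus the temperature. This reaction's barrier: 7.5 kcal/mol in electronic energy, 20.2 kcal/mol in free energy; the correction is +12.7 kcal/mol. The entropy term alone comes to +12.4 kcal/mol: at the saddle point two molecules move as one unit, and free motion has turned into vibration. In the 338 reactions counted for this class the median correction is +13.7 kcal/mol, four in five from +12.1 kcal/mol to +14.7 kcal/mol; here it lies inside that range. Adding 13.7 kcal/mol to the electronic barrier of each of these reactions gave the one in free energy to within 1.6 kcal/mol in at least four cases in five: the margin to keep. Here: 21.2 kcal/mol by the sum, 20.2 kcal/mol by the calculation: 1.0 kcal/mol apart, inside the margin.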